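`C[S:7][O:2][C@H:4](C(F)(F)C(F)(F)F)[C:3]#[CH:6]`

Bonds to keep track of: C6-S7 has to be made and C4-O2 has to be broken, in `C[S:7][O:2][C@H:4](C(F)(F)C(F)(F)F)[C:3]#[CH:6]>>C[S@@:7]([CH:6]=[C:3]=[CH:4]C(F)(F)C(F)(F)F)=[O:2]`. The step drawn here, read from left to right, is a [2,3]-sigmatropic rearrangement of a propargylic sulfenate to an allenyl sulfoxide. Notes on the reactant: it is a chain that runs from the methyl group through S7 and O2 to C4, then along C3 to C6. S7 carries the methyl group and O2. C4 is a stereocentre bearing O2, C3, one hydrogen and a pentafluoroethyl group. C3 and C6 are the two carbons of a terminal alkyne, and C6 bears one hydrogen. At the saddle point the reacting atoms S7, O2, C4, C3 and C6 form a ring of five atoms. In the product, C6-S7 is the new bond, O2-S7 rises to a double bond, and O2 is bonded to sulfur alone. C3-C4 rises to a double bond and C6-C3 drops from a triple to a double bond, which gives an allene over C6, C3 and C4. S7 is now a stereocentre bearing the methyl group, O2 and C6. Counted from the reactant at its lowest located minimum: electronic energies, gas phase, geometries from B3LYP-D3(BJ)/def2-SVP throughout. From B3LYP-D3(BJ)/def2-SVP to ωB97M-V/def2-TZVP this step's barrier goes from 19.3 kcal/mol to 20.2 kcal/mol: by +0.9 kcal/mol. Of its class 138 steps are computed alike: for them that move has a median of +1.5 kcal/mol, and eight of ten lie between -0.5 kcal/mol and +4.0 kcal/mol: this step lies inside that span. Here the allowance outweighs the class's median move, +1.5 kcal/mol; on a next step computed alike the B3LYP-D3(BJ)/def2-SVP barrier and the class's median together estimate the barrier that ωB97M-V/def2-TZVP would give, allowance 2.5 kcal/mol: among the steps counted the allowance covered eight of ten or more. Taken as it is, this step's barrier at B3LYP-D3(BJ)/def2-SVP misses the one at ωB97M-V/def2-TZVP by 0.9 kcal/mol; counting the median in, the sum is 20.8 kcal/mol, the distance 0.6 kcal/mol: within the allowance. This step does not belong to the 138 steps counted.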